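How high is the barrier when this azide adds to this alkene, and where on the path does it lie?

Good question, and the way to answer it is to read the structures with care. Let us begin at the reactant end of the path, with both molecules as drawn: `N#Cc1ccc([N:5]=[N+:7]=[N-:6])cc1.C[C:4](C=O)=[CH2:9]>>C[C@@:4]1(C=O)[N:5](c2ccc(C#N)cc2)[N:7]=[N:6][CH2:9]1`

As drawn, from left to right, this step is a 1,3-dipolar cycloaddition of an azide to an alkene.

Read the left side with me. The azide is a chain of three nitrogens, N5, N7 and N6. N5 carries the benzene ring, and that ring has a cyano group para to N5. N7, in the middle, has a formal positive charge, and N6, at the end of the chain, has a formal negative charge. In the second molecule, C4 carries a methyl group and an aldehyde group, and a double bond joins it to C9, a methylene end.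

Now read the right side. N5 is bonded to C4 and N6 is bonded to C9, so C4, N5, N7, N6 and C9 make up a ring of five atoms. Two bonds form, N5-C4 and N6-C9. C4-C9 drops to a single bond, and N5-N7 drops to a single bond. The methyl group and the aldehyde group both stay on C4, and the benzene ring stays on N5.

Before we follow these atoms, a word on the setting: here the level is B3LYP-D3(BJ)/def2-SVP in the gas phase, energies are told in electronic energy and a barrier is measured from the complex of the two partners, save where something else is named. For the bonds, the charges are IAO charges and the bond orders are of Wiberg's kind, in the IAO basis.

Take the two pairs of atoms that must join, N5 with C4 and N6 with C9. In the calculation, at 26% of the stretch of the path in which the bonds change, the electronic energy at B3LYP-D3(BJ)/def2-SVP in the gas phase is 15.6 kcal/mol above the complex of the two partners, with N5-C4 at 2.39 Å (bond order 0.13), N6-C9 at 2.22 Å (0.23).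

Where does the transition state lie? The transition state comes at 44% of the stretch of the path in which the bonds change.

How high does that point stand? The climb comes out as an 18.3 kcal/mol barrier in electronic energy above the complex of the two partners at B3LYP-D3(BJ)/def2-SVP in the gas phase. On the same geometry, the calculation also has a 23.7 kcal/mol barrier in electronic energy above the complex of the two partners at ωB97M-V/def2-TZVP//B3LYP-D3(BJ)/def2-SVP in the gas phase.

At the transition state the reacting atoms form a ring of five atoms, and the shape is s-trans: the non-reacting carbonyl group on C4 has its oxygen on the side of its bond to C4 away from the double bond C4-C9.

Is this transition state early or late? Early or late is judged here by the bond orders: on average the two forming bonds have come 37% of their way at the transition state (early under 40%, late over 60%), which makes it early; the place on the way, in per cent of the stretch, is a second measure.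

Along the path the bonds change in one stage.

Now return to N5-C4 and N6-C9, beyond the transition state. Here, at 96% of the stretch of the path in which the bonds change, the electronic energy at B3LYP-D3(BJ)/def2-SVP in the gas phase is 5.8 kcal/mol below the complex of the two partners, with N5-C4 at 1.66 Å (bond order 0.82), N6-C9 at 1.49 Å (0.98).

The path goes on beyond the point at 96% of that stretch: the energy there is still 10.0 kcal/mol above the minimum at the product end of the path. The step as a whole has a reaction energy of -15.8 kcal/mol in electronic energy between the minima at the two ends of the path at B3LYP-D3(BJ)/def2-SVP in the gas phase.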